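`COC(OC)[C:7](=[O:3])[CH2:8][Si:2](C)(C)C>>COC(OC)[C:7]([O:3][Si:2](C)(C)C)=[CH2:8]`

`C[Si:2](C)(C)[CH2:8][C:7](C1CC1)=[O:3]>>C[Si:2](C)(C)[O:3][C:7](C1CC1)=[CH2:8]`

The two reactions shown share their class: either one, taken from left to right as drawn, is a 1,3-shift of a silyl group from carbon to oxygen.

The single change between the two structures is the group on C7: a dimethoxymethyl group in the dimethoxymethyl member, a cyclopropyl group in the cyclopropyl member. The dimethoxymethyl group is one carbon carrying a hydrogen and two methoxy groups. The cyclopropyl group is a three-membered carbon ring. On the left-hand side of each reaction stands a ketone: C7 is the carbonyl carbon with O3 as its oxygen, and its neighbour C8 is a methylene carbon bearing the trimethylsilyl group through Si2. On the right-hand side stands a silyl enol ether: Si2 now sits on O3, and C8 is a terminal methylene carbon. For both members, the Si2-O3 bond forms and the Si2-C8 bond breaks. C8-C7 rises to a double bond, and C7-O3 drops to a single bond. The changed group sits on C7 on both sides, directly on an atom whose bonds change: the carbonyl carbon on the left, an alkene carbon on the right. Its own atoms belong to none of the bonds that change.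

The structures of reactants and products were optimised once, at B3LYP-D3(BJ)/def2-SVP, and both levels use them; either member's reaction energy is a difference between the reactant and the product, each at its lowest located minimum: right-hand side less left-hand side; a difference of 1.0 kcal/mol or less is too close to call; above that, the lower reaction energy is the more negative or less positive one; what is compared throughout is the electronic reaction energy in the gas phase.

For the reaction energy at B3LYP/def2-SVP the calculation returns -7.7 kcal/mol for the dimethoxymethyl member and -7.0 kcal/mol for the cyclopropyl member; the two differ by 0.7 kcal/mol: too close to call.

The reaction energies at B3LYP-D3(BJ)/def2-SVP are -7.2 kcal/mol (the dimethoxymethyl member) and -5.8 kcal/mol (the cyclopropyl member); the two differ by 1.4 kcal/mol, with the dimethoxymethyl member the lower.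

The difference, the cyclopropyl member's reaction energy less the dimethoxymethyl member's, is what a formal exchange would cost or give: the cyclopropyl member's reaction forwards together with the dimethoxymethyl member's backwards.

The step from B3LYP/def2-SVP to B3LYP-D3(BJ)/def2-SVP changes the reaction energy of the dimethoxymethyl member by +0.5 kcal/mol and that of the cyclopropyl member by +1.2 kcal/mol: the difference goes from +0.7 kcal/mol to +1.4 kcal/mol, a change of 0.7 kcal/mol.

In this class, where 196 pairs of 185 reactions are counted, the median sizes are 1.4 kcal/mol for the shift of a reaction energy and 0.6 kcal/mol for the change of a difference; in eight pairs out of ten the change stays at 1.4 kcal/mol or less; a lower member is named at B3LYP/def2-SVP in 156 pairs; at B3LYP-D3(BJ)/def2-SVP that member stays lower in 135, gives way in none, and the call is too close in 21; this pair is one of the pairs counted for the class.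

Given a further pair from this class, take the difference as it stands at B3LYP/def2-SVP and use that value at B3LYP-D3(BJ)/def2-SVP: eight pairs out of ten stay within 1.4 kcal/mol; of the 156 ranked pairs the ranking survives in 135; for a single reaction energy the median shift is 1.4 kcal/mol: at least twice a difference's 0.6 kcal/mol; what is measured is the change of level, not the error of either level.

In this pair the difference changes by 0.7 kcal/mol, within the rule's 1.4 kcal/mol; and a ranking is possible at B3LYP-D3(BJ)/def2-SVP (the dimethoxymethyl member lower) but not at B3LYP/def2-SVP.

How often such an estimate holds was counted on some computed cases of the class; for further cases it may hold less often.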